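`c1coc([C@@:7]23[CH:11]=[CH:3][C@@H:1]([CH:6]=[CH:9]2)[CH2:2][CH2:4]3)c1>>c1coc(-[c:7]2[cH:11][cH:3][cH:1][cH:6][cH:9]2)c1.[CH2:2]=[CH2:4]`

`Fc1c(F)c(F)c([C@@:7]23[CH:11]=[CH:3][C@@H:1]([CH:6]=[CH:9]2)[CH2:2][CH2:4]3)c(F)c1F>>Fc1c(F)c(F)c(-[c:7]2[cH:11][cH:3][cH:1][cH:6][cH:9]2)c(F)c1F.[CH2:2]=[CH2:4]`

As drawn, from left to right, either reaction is a retro-Diels-Alder loss of an alkene from a bicyclooctadiene to an arene.

The single change between the two structures is the group on C7: the 2-furyl member carries a furan ring bonded through the carbon next to its oxygen, and the pentafluorophenyl member carries a benzene ring with five fluorine atoms. The rest of the reactant is the same in both members. It is a bicyclooctadiene with C7 and C1 as bridgeheads, joined by three bridges of two carbons each: C11 and C3, C9 and C6, C4 and C2. C11-C3 and C6-C9 are drawn as double bonds, while C4 and C2 are methylene carbons. C1 bears a hydrogen. In both members, two bonds break, C7-C4 and C1-C2, and these cut the saturated bridge away from the two bridgeheads. No bond forms between atoms that were previously unbonded. C2-C4 rises to a double bond. C7-C11, C7-C9, C3-C1 and C1-C6 gain double-bond character, and C11-C3 and C6-C9 become bonds of a benzene ring made up of C7, C11, C3, C1, C6 and C9. The changed group sits directly on a reacting atom: C7 is one end of the breaking bond C7-C4. The bond joining C7 to the group stays in place. The products are ethene from C2 and C4, and a benzene ring that bears the 2-furyl group or the pentafluorophenyl group on C7.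

The kind of energy and the level stay the same throughout: electronic energy, at B3LYP-D3(BJ)/def2-SVP; one set of geometries, from the gas phase, serves both media; either member's barrier starts from the reactant at its lowest located minimum; two barriers that lie 1.0 kcal/mol or less apart count as too close to call.

In the gas phase one finds a barrier of 24.7 kcal/mol for the 2-furyl member and of 26.2 kcal/mol for the pentafluorophenyl member; between the two lies a gap of 1.5 kcal/mol, the 2-furyl member being the lower.

For the 2-furyl member the barrier in a conductor-like polarizable continuum model of toluene is 24.6 kcal/mol, for the pentafluorophenyl member it is 26.2 kcal/mol; between the two lies a gap of 1.6 kcal/mol, the 2-furyl member being the lower.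

Between the gas phase and the conductor-like model of toluene the two barriers move by -0.1 kcal/mol (the 2-furyl member) and 0.0 kcal/mol (the pentafluorophenyl member); with its sign, as the pentafluorophenyl member's barrier less the 2-furyl member's, the gap reads +1.5 kcal/mol and then +1.6 kcal/mol: a move of 0.1 kcal/mol.

Among 130 counted pairs that 110 reactions of the class form, a gap moves by 0.2 kcal/mol in the median where a barrier moves by 0.3 kcal/mol (sizes alone), and by 0.5 kcal/mol or less in eight pairs of ten; 61 of the pairs have a gap that is called in the gas phase: in the conductor-like model of toluene the order is kept in 59 of these, turned round in none and too close to call in 2; this pair is one of those counted.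

Where a further pair of the class comes in, the gap in the conductor-like model of toluene is usually found within 0.5 kcal/mol of the gap in the gas phase; the barriers themselves move somewhat further: 0.3 kcal/mol in the median against 0.2 kcal/mol, less than twice as far; these numbers are on the change of medium alone, not on how true the continuum model is.

This pair's gap moves by 0.1 kcal/mol, within the allowance of 0.5 kcal/mol; the order of the two holds, with the 2-furyl member the lower in the gas phase as in the conductor-like model of toluene.

How often such an estimate holds was counted on some computed cases of the class; for further cases it may hold less often.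

Outside that comparison, on the same geometries, the more reliable ωB97M-V/def2-TZVP gives gas-phase barriers of 32.6 kcal/mol for the 2-furyl member and 34.0 kcal/mol for the pentafluorophenyl member.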